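Bonds to make and break, by label, in `COc1cccc([N:8]=[N+:3]=[N-:7])c1.C[C:5]#[CH:4]>>COc1cccc(-[n:8]2[n:3][n:7][cH:4][c:5]2C)c1`: N8-C5 and N7-C4 are the two that form, and none is drawn as breaking. As drawn, from left to right, this step is a 1,3-dipolar cycloaddition of an azide to an alkyne. The azide is `COc1cccc([N:8]=[N+:3]=[N-:7])c1`, an aryl azide. N8 is the nitrogen bonded to the benzene ring, N3 is the central nitrogen with the formal positive charge, and N7 is the terminal nitrogen with the formal negative charge. On the benzene ring, a methoxy group stands meta to N8. The alkyne is `C[C:5]#[CH:4]`, with its triple bond between C5 and C4. C4 is the terminal alkyne carbon and carries one hydrogen; C5 carries a methyl group. In the product `COc1cccc(-[n:8]2[n:3][n:7][cH:4][c:5]2C)c1`, N8, N3, N7, C4 and C5 make up a triazole ring of five atoms. C5-C4, a triple bond in the alkyne, is a ring bond of the triazole as drawn. The aryl group on N8 and the methyl group on C5 stand on neighbouring ring atoms, and C4 keeps its hydrogen. Every barrier is taken from the separated molecules; every structure stays as optimised in the gas phase; a solvent model changes the energy alone; barriers are told in electronic energy, at B3LYP-D3(BJ)/def2-SVP. For this step a barrier of 16.1 kcal/mol in a conductor-like polarizable continuum model of acetonitrile stands beside one of 15.1 kcal/mol in the SMD (solvation model based on density) continuum model of acetonitrile; the shift with the change of model is -1.0 kcal/mol. Among the steps counted for the class, 465 in all, the median shift of the barrier is -1.1 kcal/mol; eight of ten lie between -1.3 kcal/mol and -0.8 kcal/mol; this step is one of the counted; it lies within that span. Should a further step of the class come up, its barrier in the conductor-like model of acetonitrile less 1.1 kcal/mol stands for the one in the SMD model of acetonitrile, in most cases within 0.3 kcal/mol, the span's greatest distance from the median; that margin is on the change of model alone. Carried out on this step, the rule gives 16.1 kcal/mol less 1.1 kcal/mol, that is 15.0 kcal/mol; computed in the SMD model of acetonitrile, the barrier is 15.1 kcal/mol; the gap, 0.1 kcal/mol, lies inside the margin; with nothing taken off the gap would be 1.0 kcal/mol.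

How often such an estimate holds was counted on some computed cases of the class; for further cases it may hold less often.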